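Start with what sits at the reacting atoms in `CC[C:5](C(=[OH+])[C:8](Cl)=[CH2:6])=[CH2:7]>>CC[C:5]1=C(O)[C+:8](Cl)[CH2:6][CH2:7]1`: an ethyl group on C5, a chlorine on C8, and a plain methylene end at each of C6 and C7. The step drawn here, read from left to right, is a Nazarov cyclisation.

Notes on the left side. The reactant is a cation. Its formal positive charge stands on the oxygen, which carries one hydrogen and is double-bonded to an unlabelled central carbon. That central carbon has a neighbour on each side, C5 and C8. C5 is double-bonded to C7, and C8 is double-bonded to C6. The drawing therefore reads as an open chain of five carbons: C7, C5, the central carbon, C8, C6. No hydrogen stands on C5 or on C8; each has three neighbours, namely the central carbon, its substituent and its methylene partner. C6 and C7 are the two termini of that chain, and they share no bond in the reactant.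

Now the changes, by label. C6-C7 forms and joins the two termini. C6-C8 drops to a single bond. C5-C7 drops to a single bond. One bond forms here, and none breaks outright.

The product holds a five-membered carbon ring. New in it: C6 and C7 are ring methylenes bonded to each other; C5 still bears the ethyl group and now has a double bond to the central carbon, which bears a hydroxyl group; C8 still bears the chlorine and now carries the formal positive charge.

The geometries come from B3LYP-D3(BJ)/def2-SVP; the barriers, electronic energies in the gas phase, count from the reactant at its lowest located minimum. At B3LYP/def2-SVP this step's barrier is 13.3 kcal/mol, at B3LYP-D3(BJ)/def2-SVP 12.7 kcal/mol: a move by -0.6 kcal/mol. Among the 73 steps of its class computed alike the median move is -1.5 kcal/mol; between -2.3 kcal/mol and -0.6 kcal/mol lie eight of ten: this step lies at the upper edge of that span. What to allow for on a next step of this class computed alike: 0.9 kcal/mol around the barrier at B3LYP/def2-SVP with the class's median added, as in eight of ten or more of these steps. For this step the sum is 11.8 kcal/mol and the barrier at B3LYP-D3(BJ)/def2-SVP 12.7 kcal/mol: 0.9 kcal/mol apart, within the allowance; without the median added the miss is 0.6 kcal/mol; this step is one of the 73 steps counted.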